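The 3-cyanophenyl member: `C[N+:7]([B-:5](F)(F)[CH2:4][C:1](c1cccc(C#N)c1)=[CH2:8])=[CH2:6]>>C[N:7]([B:5](F)F)[CH2:6][CH2:8][C:1](c1cccc(C#N)c1)=[CH2:4]`. The dimethoxymethyl member: `COC(OC)[C:1](=[CH2:8])[CH2:4][B-:5](F)(F)[N+:7](C)=[CH2:6]>>COC(OC)[C:1]([CH2:8][CH2:6][N:7](C)[B:5](F)F)=[CH2:4]`.

The pair shown is made of two reactions of a single class: each time, from left to right as drawn, a transfer of the allyl group from boron to the imine carbon within the adduct of an allylborane with an imine, over a ring of six, giving an aminoborane.

Same in both members: one molecule on each side, with the same labelled atoms. On the left-hand side, B5 has four bonds, to two fluorines, to N7 and to C4, and carries the formal minus charge. N7 carries the formal plus charge and is bonded to a methyl group, to B5 and, by a double bond, to the methylene carbon C6. C4 is a methylene joined to C1, and C1 has a double bond to the terminal methylene C8. On the right-hand side stands an aminoborane with no formal charges. B5 has three bonds, to two fluorines and to N7, and N7 has three single bonds, to its methyl group, to B5 and to C6. A chain runs from C6 through C8 to C1, and C1 has a double bond to the terminal methylene C4.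

New on the right-hand side is the C8-C6 bond; the C4-B5 bond is gone. C1-C4 rises to a double bond, C8-C1 drops to a single bond, and N7-C6 drops to a single bond.

The one group changed is the group on C1. In the 3-cyanophenyl member it is a benzene ring with a cyano group meta to the attachment point; in the dimethoxymethyl member it is a carbon with two methoxy groups and one hydrogen. On both sides it stands directly on C1, an atom whose bonds to C4 and C8 change, and one bond away from C4 and C8 themselves. The cyano group and the methoxy groups lie further off.

The four numbers rest on the structures optimised at B3LYP-D3(BJ)/def2-SVP; the four reaction energies are electronic energies, computed for the gas phase; reaction energies are ranked with their signs, the more negative being the lower, and not ranked at 1.0 kcal/mol or less apart; one definition serves both members: right-hand side less left-hand side, taken between the reactant and the product, each at its lowest located minimum.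

The 3-cyanophenyl member has a reaction energy of -23.4 kcal/mol at B3LYP/def2-SVP, the dimethoxymethyl member one of -24.0 kcal/mol; neither is named as the lower, since 0.6 kcal/mol is too close to call.

The reaction energies at B3LYP-D3(BJ)/def2-SVP are -24.0 kcal/mol (the 3-cyanophenyl member) and -22.7 kcal/mol (the dimethoxymethyl member); the difference comes to 1.3 kcal/mol, and the lower value belongs to the 3-cyanophenyl member.

On paper, the dimethoxymethyl member's reaction forwards and the 3-cyanophenyl member's backwards add up to an exchange, whose energy is the dimethoxymethyl member's reaction energy less the 3-cyanophenyl member's.

The 3-cyanophenyl member's reaction energy shifts by -0.6 kcal/mol between B3LYP/def2-SVP and B3LYP-D3(BJ)/def2-SVP; the dimethoxymethyl member's shifts by +1.3 kcal/mol; the difference between the two changes by 1.9 kcal/mol, from -0.6 kcal/mol to +1.3 kcal/mol.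

The count for this class covers 182 pairs built from 134 reactions: a pair's difference changes by a median of 0.6 kcal/mol, against 0.6 kcal/mol for a reaction energy alone, both as sizes; in eight pairs out of ten the change is 1.5 kcal/mol or less; ranking is possible at B3LYP/def2-SVP for 123 pairs: at B3LYP-D3(BJ)/def2-SVP the ranking comes out the same in 85, opposite in 3, too close to call in 35; this pair was itself counted for the class.

If a further pair from the class is to be judged, the difference at B3LYP/def2-SVP is kept as the estimate at B3LYP-D3(BJ)/def2-SVP, with 1.5 kcal/mol either way covering eight cases out of ten; the lower member stays the lower in 85 of 123 pairs that can be ranked; here the difference is no steadier than a single reaction energy, whose median shift is 0.6 kcal/mol against 0.6 kcal/mol; whether either level is right in itself, these counts do not say.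

This pair's own difference changes by 1.9 kcal/mol between the two settings, outside the rule's 1.5 kcal/mol; and a ranking is possible at B3LYP-D3(BJ)/def2-SVP (the 3-cyanophenyl member lower) but not at B3LYP/def2-SVP.

How often such an estimate holds was counted on some computed cases of the class; for further cases it may hold less often.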